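What sits on or next to the reacting atoms of `COC(=O)[C:9]([CH2:6][C@@H:4](OC)[CH:3]=[CH2:2])=[CH2:5]`? C4 carries a methoxy group and a hydrogen, and it is joined to C3 and C6. C9 carries the ester group and is joined to C6 and, by a double bond, to the methylene end C5. C3 is doubly bonded to the other methylene end, C2, and C6 is a methylene link between C4 and C9. The chain from C2 through C3, C4, C6 and C9 to C5 therefore holds a double bond at each of its two ends.

What must change? The step in question is `COC(=O)[C:9]([CH2:6][C@@H:4](OC)[CH:3]=[CH2:2])=[CH2:5]>>COC(=O)[C:9](=[CH2:6])[CH2:5][CH2:2]/[CH:3]=[CH:4]\OC`. C2-C5 forms and C4-C6 breaks. C3-C4 rises to a double bond and C6-C9 rises to a double bond, while C2-C3 drops to a single bond and C9-C5 drops to a single bond. In the product the methoxy group stands on the double bond between C3 and C4, and the ester group stands on the one between C6 and C9.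

Every path makes and breaks these same bonds, so what tells the paths apart? At the transition state the reacting atoms form a ring of six atoms, as a chair or as a boat, and the new enol ether double bond comes out E or Z. That gives four names. The chair E-alkene path and the boat E-alkene path end in `C=C(CC/C=C/OC)C(=O)OC`, and the chair Z-alkene path and the boat Z-alkene path end in `C=C(CC/C=C\OC)C(=O)OC`.

What could one say from the structures alone? The forecaster reasoned that a chair would avoid the eclipsing and the flagpole contact that a boat would have to endure. It expected that both chairs would lie below both boats. The forecaster thought that the methoxy group on C4 would prefer the pseudoequatorial position, which would deliver the E-alkene. It expected a penalty in each shape for the pseudoaxial position that would deliver the Z-alkene. The forecaster expected that the barriers would rise from the chair E-alkene path through the chair Z-alkene path and the boat E-alkene path to the boat Z-alkene path.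

One convention comes before any energy: unless the sentence names something else, read every energy as electronic energy at ωB97M-V/def2-TZVP on geometries from B3LYP-D3(BJ)/def2-SVP in the gas phase and every barrier as measured from the reactant at its lowest located minimum. The blind forecast that the barriers would rise in the order the chair E-alkene path, the chair Z-alkene path, the boat E-alkene path and the boat Z-alkene path does not hold: in rising order of the barrier in electronic energy above the reactant at its lowest located minimum at ωB97M-V/def2-TZVP//B3LYP-D3(BJ)/def2-SVP in the gas phase: the chair Z-alkene path, 32.1 kcal/mol; the chair E-alkene path, 33.4 kcal/mol; the boat E-alkene path, 43.5 kcal/mol, and the boat Z-alkene path, 44.3 kcal/mol, about the same.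

How far apart are the two chairs? The barrier in electronic energy above the reactant at its lowest located minimum at ωB97M-V/def2-TZVP//B3LYP-D3(BJ)/def2-SVP in the gas phase of the chair Z-alkene path lies 1.3 kcal/mol below that of the chair E-alkene path. On that gap, the chair Z-alkene path is favoured over the chair E-alkene path, of the paths computed. That verdict belongs to ωB97M-V/def2-TZVP; some of the other levels tried name another path. And the level used for the geometries? It gives a barrier of 26.0 kcal/mol in electronic energy above the reactant at its lowest located minimum at B3LYP-D3(BJ)/def2-SVP in the gas phase on the chair Z-alkene path. For the other chair it gives a barrier of 27.8 kcal/mol in electronic energy above the reactant at its lowest located minimum at B3LYP-D3(BJ)/def2-SVP in the gas phase on the chair E-alkene path.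

What do the saddle points themselves look like? Take the bond that forms: in rising order of the length of C2-C5 at the transition state: the chair E-alkene path, 1.92 Å; the chair Z-alkene path, 2.09 Å; the boat Z-alkene path, 2.26 Å, and the boat E-alkene path, 2.29 Å, about the same. For the bond that breaks, in rising order of the length of C4-C6 at the transition state: the chair E-alkene path, 1.85 Å; the chair Z-alkene path, 2.04 Å; the boat E-alkene path, 2.20 Å, and the boat Z-alkene path, 2.21 Å, about the same.

A second measure is needed here, and by bond order is meant the Wiberg bond order in the IAO basis, at B3LYP-D3(BJ)/def2-SVP. What share of its change has each bond made at the saddle point? In rising order of the share of its change in bond order that C2-C5 has made at the transition state: the boat E-alkene path, 36%, and the boat Z-alkene path, 37%, about the same; the chair Z-alkene path, 46%; the chair E-alkene path, 58%. In rising order of the share of its change in bond order that C4-C6 has made at the transition state: the chair E-alkene path, 36%; the chair Z-alkene path, 48%; the boat Z-alkene path, 59%, and the boat E-alkene path, 60%, about the same.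

Now take the two bonds within one path. C2-C5 at the transition state of the chair E-alkene path, 1.92 Å, is longer than C4-C6, 1.85 Å. In terms of progress, at the transition state of the chair E-alkene path, C4-C6 is less advanced than C2-C5. Then the boat E-alkene path: C4-C6 is further along than C2-C5 at the transition state of the boat E-alkene path. As to the place of each saddle point along its path, the transition state is central in all four paths.

Does the C2-C5 distance at the transition state go along with the barrier?

Among the four paths, in four of the five pairs that differ in both, the lower barrier in electronic energy above the reactant at its lowest located minimum at ωB97M-V/def2-TZVP//B3LYP-D3(BJ)/def2-SVP in the gas phase goes with the shorter C2-C5 distance at the transition state, in the other one with the longer.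

Next come the reaction energies: in rising order of the reaction energy in electronic energy between the reactant and the product, each at its lowest located minimum at ωB97M-V/def2-TZVP//B3LYP-D3(BJ)/def2-SVP in the gas phase: the chair Z-alkene path, -4.7 kcal/mol; the boat E-alkene path, -2.5 kcal/mol, and the chair E-alkene path, -2.5 kcal/mol, about the same; the boat Z-alkene path, -1.1 kcal/mol.

Does the reaction energy go along with the barrier on these four paths?

Among the four paths, in every pair that differs in both, the lower barrier in electronic energy above the reactant at its lowest located minimum at ωB97M-V/def2-TZVP//B3LYP-D3(BJ)/def2-SVP in the gas phase goes with the lower reaction energy between the reactant and the product, each at its lowest located minimum; in one further pair the barrier differs though the reaction energy does not.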